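`O=c1o[cH:6][cH:7][cH:9][c:3]1Cl.CS[C:5]#[CH:1]`

The bonds to be made are C3-C5 and C6-C1, in `O=c1o[cH:6][cH:7][cH:9][c:3]1Cl.CS[C:5]#[CH:1]>>CS[C:5]1=[CH:1][C@@H:6]2OC(=O)[C@@:3]1(Cl)[CH:9]=[CH:7]2`. The step drawn here, read from left to right, is a Diels-Alder reaction of a 2-pyrone with an alkyne.

Start with the ring partner. `O=c1o[cH:6][cH:7][cH:9][c:3]1Cl` is a six-membered ring of five carbons and one oxygen, with the carbonyl carbon sitting between the ring oxygen and C3. Going round from that oxygen, the ring runs through C6, C7, C9 and C3 and comes back to the carbonyl carbon. C3 carries a chlorine and has the carbonyl carbon as its neighbour. C6 carries a hydrogen and has the ring oxygen as its neighbour. C7 and C9 each carry a hydrogen and take no part in the new bonds.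

The other partner, `CS[C:5]#[CH:1]`, is a small alkyne. C5 carries a methylthio group, joined through sulfur, and C1 is the open end of the alkyne, carrying a hydrogen. As drawn, the sulfur-bearing C5 ends up on the chlorine-bearing C3, and the hydrogen-bearing C1 ends up on C6, the carbon next to the ring oxygen.

No bond is drawn as breaking outright in this step: atoms that were joined stay joined, and the changes lie in the multiple bonds. On the pyrone side, C3-C9 drops to a single bond, C7-C6 drops to a single bond, and C9-C7 rises to a double bond. On the alkyne side, C5-C1 goes from a triple bond to a double bond.

The product, `CS[C:5]1=[CH:1][C@@H:6]2OC(=O)[C@@:3]1(Cl)[CH:9]=[CH:7]2`, is a bicyclic compound. Its new six-membered carbon ring runs through C3, C5, C1, C6, C7 and C9. C3 and C6 are the bridgeheads, and three bridges join them: C5-C1 with its methylthio group, C9-C7, and the ester link made of the old carbonyl carbon and ring oxygen. C3 now carries the chlorine, the carbonyl carbon, C5 and C9. C6 carries the ring oxygen, C1, C7 and its hydrogen. The methylthio group stays on C5, which now sits in a double bond right beside the bridgehead C3.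

Counted from the complex of the two partners, the energies are electronic, at B3LYP-D3(BJ)/def2-SVP in the gas phase; how far a bond has come is measured by the share made of its change in Wiberg bond order from end to end of the path. 22.2 kcal/mol is the barrier, -27.1 kcal/mol the reaction energy. The saddle point has C3-C5 at 2.74 Å (bond order 0.15) and C6-C1 at 1.97 Å (bond order 0.48). There the two forming bonds have come 32% of their way on the mean; in its class, 375 steps computed alike, the median is 33% and eight of ten lie between 31% and 34%: this step lies at the lower edge of that span, within a point of its end. Halved at the median of their reaction energies, -32.2 kcal/mol, these steps show a median of 32% at the saddle points of the more downhill half and of 34% in the other half: in this class the bonds have come less far at the saddle points of the more downhill steps; this step is of the less downhill half. Three classes, computed alike and ordered by their median reaction energies, each with that median and, behind it, the median of how far the bonds have come at its saddle points: 3,936 steps of the kind a Diels-Alder reaction: -35.1 kcal/mol, 35%; this step's own class, 375 steps: -32.2 kcal/mol, 33%; 237 steps of the kind a loss of carbon dioxide from a 1,3,4-oxathiazol-2-one to a nitrile sulfide: +8.3 kcal/mol, 62%. Within 2 points of the median of this step's class: there lie eight of ten or more of its steps, and so much a next step of the class has to allow for; less far the more downhill that next step is.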